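Look first at what the drawings give you. The hydrogen member is `[O:2]=[CH:4][NH:7][CH3:6]`, and its product is `[H]/[N:7]=[CH:4]/[O:2][CH3:6]`. A methyl carbon, C6, hangs on N7; N7 is bonded to C4, and C4 carries O2. Between reactant and product C6-O2 forms and C6-N7 breaks. In the drawn structures N7-C4 rises to a double bond, and C4-O2 drops to a single bond. At the saddle point the reacting atoms form a ring of four atoms.

What is changed in the second reaction? Only the group on C4. The hydroxymethyl member is `OC[C:4](=[O:2])[NH:7][CH3:6]`, going to `[H]/[N:7]=[C:4](\CO)[O:2][CH3:6]`. Where does that group sit? C4 itself neither gains nor gives up a neighbour; it stands next to both N7 and O2, the two atoms between which C6 is handed over.

What would you say with nothing but these structures before you? A forecaster who saw only the drawings reasoned that the group on C4 could act only indirectly. It thought that the bigger group would leave the migrating methyl group less room in the four-membered arrangement. It reasoned that the hydroxymethyl group should pull electron density from O2 and should make O2 a poorer acceptor for the methyl group. It also expected the hydroxyl hydrogen to lean toward O2 in the reactant, and it thought that this contact would be weakened at the saddle point, so that the reactant would be stabilised more. The forecaster judged each of these effects to be small, and it expected all three to act against the hydroxymethyl member.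

Before any energy, the convention: barriers are counted from the reactant as the data set optimised it; unless something else is named they are given in electronic energy, in the gas phase, at ωB97X-D3/def2-TZVP. The energies at ωB97X-D3/def2-TZVP are those of the data set of Grambow, Pattanaik and Green; the set checked for each saddle point that the motion of the imaginary mode fits the bonds that change and reports no path followed down from any of them; bond orders, charges and any energy named at B3LYP-D3(BJ)/def2-SVP are ours, on the data set's geometries. Which of the two, then: the blind forecast that the hydrogen member would have the lower barrier holds: the barrier in electronic energy at ωB97X-D3/def2-TZVP in the gas phase (above the reactant as the data set optimised it) for the hydrogen member, 77.1 kcal/mol, is lower than that for the hydroxymethyl member, 78.9 kcal/mol. From one member to the other, the barrier in electronic energy at ωB97X-D3/def2-TZVP in the gas phase (above the reactant as the data set optimised it) of the hydroxymethyl member lies 1.8 kcal/mol above that of the hydrogen member. As for the size of that difference, the blind forecast of 1.5 kcal/mol for the gap by which the hydrogen member would lie below the other, both barriers taken in electronic energy at ωB97X-D3/def2-TZVP in the gas phase (above the reactant as the data set optimised it), came out 0.3 kcal/mol too small, which counts as a hit.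

Now turn to the two saddle points and judge for yourself what you see. One word on the yardstick: bond orders are Wiberg bond orders in the IAO basis, at B3LYP-D3(BJ)/def2-SVP on the data set's geometries. How far have C6-O2 and C6-N7 come in each member? The calculation finds that the two members are about the same in the mean share of their change in bond order that the two forming and breaking bonds have made, the share of its change in bond order that C6-O2 has made, the share of its change in bond order that C6-N7 has made and the synchronicity, all at the transition state. On where the saddle point lies between its two sides, the transition state is central in both members. And where does each step finish in energy? On the product side, the reaction energy in electronic energy at ωB97X-D3/def2-TZVP in the gas phase (between the two sides as the data set optimised them) for the hydroxymethyl member, 19.1 kcal/mol, is higher than that for the hydrogen member, 17.8 kcal/mol.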